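`Fc1ccc([N:2]=[N+:3]=[N-:9])cc1.C[C:5]([N+](=O)[O-])=[CH2:8]>>C[C@:5]1([N+](=O)[O-])[N:2](c2ccc(F)cc2)[N:3]=[N:9][CH2:8]1`

`C[N:2]=[N+:3]=[N-:9].C[C:5]([N+](=O)[O-])=[CH2:8]>>C[N:2]1[N:3]=[N:9][CH2:8][C@:5]1(C)[N+](=O)[O-]`

As drawn, from left to right, either reaction is a 1,3-dipolar cycloaddition of an azide to an alkene.

What stays the same in both reactions is the alkene and the chain of three nitrogen atoms in the azide. The alkene carries a methyl group and a nitro group on C5, and its other end, C8, is a methylene carbon. The azide chain runs N2, N3, N9: N2 bears the substituent, N3 is the central atom with a formal positive charge, and N9 is the terminal atom with a formal negative charge. In the 4-fluorophenyl member and in the methyl member alike, two bonds form: N2-C5 and N9-C8. The C5-C8 double bond drops to a single bond, and so does the N2-N3 double bond. N3 and N9 are joined by a bond drawn double on both sides of the reaction. No atom leaves either molecule. The one group that is changed stands on N2, an atom that gains a bond. In the 4-fluorophenyl member it is a benzene ring attached through one of its carbons, with fluorine para to that carbon; in the methyl member it is a methyl group. Each product is a triazoline, a five-membered ring of N2, N3, N9, C8 and C5. In that ring, C5 keeps its methyl and nitro groups, and N2 keeps the group that distinguishes the members.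

The energies at both levels rest on the geometries optimised at B3LYP-D3(BJ)/def2-SVP; the barriers are given in electronic energy, in the gas phase; both members' barriers are counted from the separated molecules; no lower barrier is named where the two lie within 1.0 kcal/mol.

At M06-2X/def2-TZVP one finds a barrier of 19.6 kcal/mol for the 4-fluorophenyl member and of 17.8 kcal/mol for the methyl member; the gap is 1.8 kcal/mol, and the lower barrier is the methyl member's.

The 4-fluorophenyl member's barrier stands at 17.3 kcal/mol and the methyl member's at 16.2 kcal/mol at ωB97M-V/def2-TZVP; the methyl member's is the lower by 1.1 kcal/mol.

Set against M06-2X/def2-TZVP, ωB97M-V/def2-TZVP moves the 4-fluorophenyl member's barrier by -2.3 kcal/mol and the methyl member's by -1.6 kcal/mol; taken as the methyl member's barrier less the 4-fluorophenyl member's, the gap is -1.8 kcal/mol at M06-2X/def2-TZVP and -1.1 kcal/mol at ωB97M-V/def2-TZVP, a move of 0.7 kcal/mol.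

Over 490 counted pairs, made of 505 reactions of this class, the sizes of the moves have these medians: 2.3 kcal/mol for a barrier, 0.2 kcal/mol for a gap; for eight of ten gaps the move is 0.4 kcal/mol or less; among the 271 pairs with a called gap at M06-2X/def2-TZVP the order is the same at ωB97M-V/def2-TZVP for 256, the other way round for none and too close to call for 15; this pair is among those counted.

Should a further pair of this class come up, the estimate of the gap at ωB97M-V/def2-TZVP is the gap at M06-2X/def2-TZVP, to within 0.4 kcal/mol in eight cases of ten; against a gap's 0.2 kcal/mol, a barrier's own median move is 2.3 kcal/mol: twice as much or more; these numbers leave aside how near either level comes to the truth.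

This pair's gap moves by 0.7 kcal/mol, beyond the allowance of 0.4 kcal/mol; the methyl member has the lower barrier at M06-2X/def2-TZVP and at ωB97M-V/def2-TZVP alike: the order holds.

How often such an estimate holds was counted on some computed cases of the class; for further cases it may hold less often.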